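Groups at the reacting atoms, read straight off `Clc1ccc([N:2]=[N+:5]=[N-:4])cc1.COC[CH:1]=[CH2:7]>>COC[C@@H:1]1[N:2](c2ccc(Cl)cc2)[N:5]=[N:4][CH2:7]1`: a para-chlorophenyl ring on N2, a methoxymethyl group on C1, and two hydrogens on C7. As drawn, from left to right, this step is a 1,3-dipolar cycloaddition of an azide to an alkene.

The azide `Clc1ccc([N:2]=[N+:5]=[N-:4])cc1` is a benzene ring with chlorine on one carbon and the azide chain on the carbon opposite. That chain runs N2, N5, N4, with N2 bonded to the ring, a formal plus charge on the central N5 and a formal minus charge on the end atom N4. The alkene `COC[CH:1]=[CH2:7]` is allyl methyl ether. Its double bond joins C1 and C7; C1 carries one hydrogen and the methoxymethyl group, and C7 is a methylene end.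

The product `COC[C@@H:1]1[N:2](c2ccc(Cl)cc2)[N:5]=[N:4][CH2:7]1` is a single molecule built from both, with a five-membered ring made of C1, N2, N5, N4 and C7. N2-C1 forms, joining the ring-bearing end of the azide chain to the alkene carbon with the methoxymethyl group. N4-C7 forms, joining the other end of the chain to the methylene end. Two bonds form, and no pair of bonded atoms is parted on the product side. N2-N5 drops to a single bond, and C1-C7 drops to a single bond. In the product N2 has three single bonds, to the chlorophenyl ring, C1 and N5, while N5 is double-bonded to N4, and neither N5 nor N4 carries a formal charge. C1 is drawn as a stereocentre, with hydrogen, the methoxymethyl group, N2 and C7 as its four neighbours.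

Electronic energies in the gas phase are used throughout; reaction energies are differences between the separate, relaxed molecules of the two sides; the two levels differ in how the energy is computed, not in the structures: the geometries are those of B3LYP-D3(BJ)/def2-SVP. The reaction energy of this step is -29.0 kcal/mol at M06-2X/def2-TZVP, -32.2 kcal/mol at ωB97M-V/def2-TZVP, a shift of -3.2 kcal/mol. For this class (636 counted steps), shifts run from -4.0 kcal/mol to -2.8 kcal/mol in eight cases of ten, with a median of -3.4 kcal/mol; this step is among those counted and lies inside that span. For a further step of this class, its reaction energy at M06-2X/def2-TZVP less 3.4 kcal/mol stands for the one at ωB97M-V/def2-TZVP, allowing 0.6 kcal/mol (how far that span reaches from its median); that margin is on the change of level alone. This step by the rule: -29.0 kcal/mol less 3.4 kcal/mol comes to -32.4 kcal/mol, where ωB97M-V/def2-TZVP gives -32.2 kcal/mol, 0.2 kcal/mol away, inside the margin.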